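The forecaster's first thought, on seeing `N=[c:9]1[c:7](=O)[nH:3][c:5]1=O`, would be of a four-membered ring that could come apart into two pieces. Let us put the ring on the board. C9 carries the exocyclic imino group, C7 and C5 each carry a carbonyl oxygen, and N3 carries a hydrogen. Going round, C9 is joined to C7, C7 to N3, N3 to C5, and C5 back to C9. When C7-C9 breaks and N3-C5 breaks, we are left with `N=[C:9]=[C:5]=O` from C9 and C5 and `O=[C:7]=[NH:3]` from C7 and N3.

How did the forecaster get from there to a barrier? The forecaster reasoned that opening the small ring and gaining two cumulenes with strong double bonds should push the reaction along. It reasoned that two sigma bonds would have to be given up while the pi systems rearrange, and it expected the barrier to reflect that balance.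

On the two breaking bonds, the forecaster argued that N3-C5 should be strengthened by donation from the nitrogen lone pair into the neighbouring carbonyl group. The forecaster thought that C7-C9 would have no such support. It expected C7-C9 to be the more stretched of the two at the saddle point, and it expected N3-C5 to be elongated by a smaller amount.

On the position of the saddle point, the forecaster assumed that the reaction energy would lie close to zero or a little below it. It reasoned that the cumulene pi systems would be only partly formed at the top, so it guessed a point in the middle of the path.

Now we turn to the optimised structures, geometry before energy. In the ring as it starts we have C7-C9 measuring 1.54 Å at the reactant end of the path and N3-C5 measuring 1.41 Å. At the top of the path, where the reacting atoms form a ring of four atoms, the calculation finds C7-C9 measuring 2.29 Å at the transition state. On that carbon-carbon distance, the forecast of 2.15 Å for C7-C9 was 0.14 Å too short, which counts as a hit. The other breaking bond comes out with N3-C5 measuring 2.00 Å. The forecast of 1.80 Å for N3-C5 was 0.20 Å too short.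

The saddle point has a single imaginary frequency of 427i cm-1, and within that mode C7-C9 makes up 65% of the stretching of the two breaking bonds in the imaginary mode.

Next we ask what the bond orders say, and for that we need a convention: the charges are IAO charges and the bond orders are of Wiberg's kind, in the IAO basis, at B3LYP-D3(BJ)/def2-SVP. The computed structure at the top shows a C7-C9 bond order of 0.19 at the transition state and an N3-C5 bond order of 0.31. The two bonds that stay in the fragments show a C5-C9 bond order of 1.31 and an N3-C7 bond order of 1.68. Counted as progress, on average the two breaking bonds stand at 75% of their change in bond order. Along the whole way, along the path the bonds change in one stage. Where on the path does the saddle point then sit? The blind forecast that the transition state would be central does not hold: the transition state is late.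

That leaves the energies, and here too we fix the convention: the level is M06-2X/def2-TZVP//B3LYP-D3(BJ)/def2-SVP in the gas phase and the energies are given in electronic energy, unless something else is named; a barrier is counted from the minimum at the reactant end of the path. For the two ends of the path we get a 49.6 kcal/mol reaction energy in electronic energy between the minima at the two ends of the path at M06-2X/def2-TZVP//B3LYP-D3(BJ)/def2-SVP in the gas phase. At this level, the reaction energy lies well above the forecaster's guess of a value close to zero or a little below it. The geometry level itself gives a 62.7 kcal/mol barrier in electronic energy above the minimum at the reactant end of the path at B3LYP-D3(BJ)/def2-SVP in the gas phase. A second single-point functional yields a 65.7 kcal/mol barrier in electronic energy above the minimum at the reactant end of the path at ωB97M-V/def2-TZVP//B3LYP-D3(BJ)/def2-SVP in the gas phase. Our reference value is a 64.8 kcal/mol barrier in electronic energy above the minimum at the reactant end of the path at M06-2X/def2-TZVP//B3LYP-D3(BJ)/def2-SVP in the gas phase. For the height of the climb, the blind forecast of 33.0 kcal/mol for the barrier in electronic energy above the minimum at the reactant end of the path at M06-2X/def2-TZVP//B3LYP-D3(BJ)/def2-SVP in the gas phase was 31.8 kcal/mol too low.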